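`C/[C:9](N)=[C:7](\C)C/[N:8]=[CH:3]/N`

What is the barrier of this step in two kinds of calculation on one set of geometries, and what is to be allowed for on a next step of its class? An amino group and a methyl group sit on C9 of the reactant `C/[C:9](N)=[C:7](\C)C/[N:8]=[CH:3]/N`, a methyl group and a methylene group sit on C7, and the product is `C[C:9]1(N)[CH:3](N)[N:8]2C[C:7]21C`. A class here gathers steps in which the same bonds change; in this step a carbon-carbon bond forms, a carbon-nitrogen bond forms, a carbon-carbon double bond becomes a single bond and a carbon-nitrogen double bond becomes a single bond; its fellow members are steps that start from one molecule, from a public data set, recomputed here. Of a structure only the changing bonds, and which of them have an atom in common, decide on membership; 9 non-hydrogen atoms is the largest member's size. The reactant is an open chain with two double bonds, and one methylene carbon separates them. C9 and C7 share the carbon-carbon double bond. The methylene carbon links C7 to N8, and N8 shares the carbon-nitrogen double bond with C3, which bears one hydrogen and a second amino group. C9-C3 forms and C7-N8 forms in the same step. C9-C7 drops to a single bond, and C3-N8 drops to a single bond. At the saddle point the reacting atoms C9, C3, N8 and C7 form a ring of four atoms. The product has two new rings sharing the new C7-N8 bond: a four-membered ring of C9, C3, N8 and C7, and a three-membered ring of C7, N8 and the methylene carbon. C9 and C7 now each bear four non-hydrogen neighbours, C3 bears its hydrogen and three such neighbours, and N8 bears three carbon neighbours. Electronic energies in the gas phase, barriers from the minimum at the reactant end of the path; both levels on geometries from B3LYP-D3(BJ)/def2-SVP. -1.5 kcal/mol: by so much this step's barrier moves from B3LYP/def2-SVP, 81.1 kcal/mol, to B3LYP-D3(BJ)/def2-SVP, 79.6 kcal/mol. The 91 steps of its class computed alike show -0.4 kcal/mol in the median for that change, eight of ten between -1.6 kcal/mol and +0.5 kcal/mol: this step lies inside that span. A small median move, -0.4 kcal/mol: the allowance is what to mind; the barrier at B3LYP-D3(BJ)/def2-SVP of a next step computed alike is estimated by its barrier at B3LYP/def2-SVP with the class's median added, give or take 1.2 kcal/mol: of the steps counted, eight of ten or more bear that out. Taken as it is, this step's barrier at B3LYP/def2-SVP misses the one at B3LYP-D3(BJ)/def2-SVP by 1.5 kcal/mol; once the median is added the distance is 1.1 kcal/mol (the sum: 80.7 kcal/mol): within the allowance. This step is itself among the 91 steps counted.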